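Bonds to keep track of in `C[C@@H:5]1[CH:7]=[C:2](C(F)(F)F)[CH2:3][C:1](=O)[O:4]1>>C/[CH:5]=[CH:7]\[C:2](C(F)(F)F)=[CH2:3].O=[C:1]=[O:4]`: C3-C1 breaks and C5-O4 breaks, and those two are the only bonds lost. As drawn, no new bond joins two atoms that were apart at the start. The step drawn here, read from left to right, is a retro-hetero-Diels-Alder loss of carbon dioxide from a 3,6-dihydro-2-pyranone to a diene.

Left side, then, for my own later self: `C[C@@H:5]1[CH:7]=[C:2](C(F)(F)F)[CH2:3][C:1](=O)[O:4]1` is one molecule with one six-membered ring, and walking round it goes C5, C7, C2, C3, C1, O4 and back to C5. C1 is the carbonyl carbon and carries an exocyclic oxygen. O4 is the ring oxygen, bonded to C1 and C5, so C1 and O4 belong to a cyclic ester group. C3 is a methylene carbon between C1 and C2. C7 and C2 share the one carbon-carbon double bond of the ring.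

What each reacting atom carries, as drawn: C5 bears a methyl group and one hydrogen, and it is the stereocentre of the molecule. C7 bears one hydrogen. C2 bears the trifluoromethyl group. C3 bears two hydrogens. C1 bears the carbonyl oxygen. So the trifluoromethyl group stands next to C3, one end of a breaking bond, and the methyl group stands directly on C5, one end of the other.

Right side: one molecule has become two. C1 leaves with O4 and the carbonyl oxygen as carbon dioxide, `O=C=O`. The other four reacting carbons stay in one chain, C3, C2, C7, C5, and that chain is the diene `[CH2:3]=[C:2](/[CH:7]=[CH:5]\C)C(F)(F)F`. Its methylene end is C3, and C5 is the other end, still carrying its methyl group. The trifluoromethyl group stays on C2, an inner carbon of the diene.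

The bookkeeping for the remaining bonds is short. C3-C2 rises to a double bond. C7-C5 rises to a double bond. O4-C1 rises to a double bond. C2-C7 drops to a single bond. That makes six bonds on the list: two broken, three raised in order, one lowered. The single ring double bond of the left side is gone, and the diene has a double bond on each side of C2-C7.

A bond's progress is the share made of its change in Wiberg bond order from end to end of the path; the energies, electronic, in the gas phase, at B3LYP-D3(BJ)/def2-SVP, count from the minimum at the reactant end of the path. This step's barrier is 45.9 kcal/mol and its reaction energy +1.6 kcal/mol. The saddle point has C3-C1 at 1.81 Å (bond order 0.57) and C5-O4 at 2.23 Å (bond order 0.24). On the mean the two breaking bonds have come 57% of their way at the saddle point; the 409 steps of its class computed alike show a median of 53%, eight of ten between 50% and 56%: this step lies at the upper edge of that span, within a point of its end. Halved at the median of their reaction energies, -0.4 kcal/mol, these steps show a median of 53% at the saddle points of the half with the lower reaction energies and of 54% in the other half: within a point of each other: in this class the two halves do not part; this step is of the half with the higher reaction energies. Three classes, computed alike and ordered by their median reaction energies, each with that median and, behind it, the median of how far the bonds have come at its saddle points: a 1,3-dipolar cycloaddition of a nitrile ylide to an alkyne, 46 steps: -91.5 kcal/mol, 16%; a hetero-Diels-Alder reaction of a diene with a heterodienophile, 614 steps: -15.4 kcal/mol, 43%; this step's class, 409 steps: -0.4 kcal/mol, 53%. In 0 of every 100 steps of this step's class the bond that stands in C3-C1's place is further along at the saddle point than the one in C5-O4's, in 100 the other way round; in 0 the two are level or no call can be made; in this step C5-O4 is the further along. Eight of ten or more of the steps of this step's class keep within 3 points of its median; allow for as much on a next step of the class.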